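In `CCC/[C:2](C)=[S+:3]/[O-:6].CC[C:7]#[C:5]C>>CCC[C@:2]1(C)[S:3][O:6][C:5](C)=[C:7]1CC` the bonds to be made are C2-C7 and O6-C5. C2-S3 drops to a single bond, and C7-C5 goes from a triple to a double bond.

The step drawn here, read from left to right, is a 1,3-dipolar cycloaddition of a sulfine (a thiocarbonyl oxide) to an alkyne.

What does the sulfine `CCC/[C:2](C)=[S+:3]/[O-:6]` bring to the step? Its C2 bears a methyl group and a propyl chain and is doubly bonded to S3. S3 carries the formal positive charge and a single bond to O6, and O6 carries the formal negative charge. The three atoms C2, S3 and O6 form a chain, with C2 and O6 as its two ends.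

What does the alkyne `C[C:5]#[C:7]CC` bring? Its triple bond lies between C7 and C5. C5 bears a methyl group and C7 bears an ethyl group, and neither of these two carbons carries a hydrogen.

Which end of the sulfine meets which end of the alkyne? C2 is joined to C7, the carbon with the ethyl group, and O6 is joined to C5, the carbon with the methyl group. The pairing of C2 with C5 and O6 with C7 belongs to a different regioisomer and is absent from this step.

What is new in the product `CCC[C@:2]1(C)[S:3][O:6][C:5](C)=[C:7]1CC`? A ring of five atoms runs C2, S3, O6, C5, C7 and back to C2. C2 now has four different neighbours, the methyl group, the propyl chain, S3 and C7, and is drawn as a single configuration. S3 has two single bonds, to C2 and O6, and the formal charges are gone. C5 bears O6 and its methyl group, C7 bears C2 and its ethyl group, and the double bond between them lies in the ring.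

Gas phase, electronic energies, barriers from the separated molecules; the geometries come from B3LYP-D3(BJ)/def2-SVP.

From M06-2X/def2-TZVP to ωB97M-V/def2-TZVP this step's barrier goes from 27.0 kcal/mol to 25.9 kcal/mol: by -1.1 kcal/mol.

Its class, 511 steps computed alike, has a median of -0.5 kcal/mol for that change, with eight of ten from -1.1 kcal/mol to +0.2 kcal/mol: this step lies at the lower edge of that span.

A small median move, -0.5 kcal/mol: on a next step of this class computed alike allow for 0.7 kcal/mol around the barrier at M06-2X/def2-TZVP with the median added: so near the sum came to the barrier at ωB97M-V/def2-TZVP in eight of ten or more of these steps.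

For this step the sum is 26.5 kcal/mol and the barrier at ωB97M-V/def2-TZVP 25.9 kcal/mol: 0.6 kcal/mol apart, within the allowance.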